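How much does the barrier of `C/[N+:6]([O-:2])=[CH:4]/c1ccccc1Cl.FC(F)[C:7]#[CH:8]>>C[N:6]1[O:2][C:7](C(F)F)=[CH:8][C@H:4]1c1ccccc1Cl` depend on the level of theory?

Start with the bonds. Two new bonds have to be made, C4-C8 and O2-C7, and the drawing shows none that breaks outright. C4-N6 drops to a single bond. C8-C7 is drawn triple on the left and double on the right. Now read the atoms off one by one. O2 is bonded to N6, which carries the methyl group, and C4 carries the chlorophenyl ring and one hydrogen. On the other partner, C7 carries the difluoromethyl group and C8 keeps its hydrogen. Walk along the bonds of the product and you pass N6, O2, C7, C8 and C4, a ring of five atoms.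

As drawn, from left to right, this step is a 1,3-dipolar cycloaddition of a nitrone to an alkyne.

Now to your question. The saddle point between these two sides was located at B3LYP-D3(BJ)/def2-SVP in gas phase, and the minima on both sides were optimised at that level as well. That is the geometry's own level. Every other level in this answer is a single point on those geometries: the atoms stay where they are and only the energy is evaluated anew. Unless the sentence names something else, read every energy as electronic energy at B3LYP-D3(BJ)/def2-SVP in the gas phase and every barrier as measured from the separated molecules. Two things are open. What does each change of level do to the barrier? And how high is the barrier at each level?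

Take the shifts one level at a time, beginning with the three levels that share a functional name with the geometry's own level. At the first of these, in electronic energy in the gas phase, the change from B3LYP-D3(BJ)/def2-SVP to B3LYP/6-31G(d)//B3LYP-D3(BJ)/def2-SVP raises the barrier, counted from the separated molecules, by 8.0 kcal/mol (this shift includes the effect of dropping the dispersion correction). The next level has the basis set of that one, and in electronic energy in the gas phase, the change from B3LYP-D3(BJ)/def2-SVP to B3LYP-D3(BJ)/6-31G(d)//B3LYP-D3(BJ)/def2-SVP moves the barrier, counted from the separated molecules, by 0.2 kcal/mol: the two values count as about the same. A third level has a basis set of its own, and in electronic energy in the gas phase, the change from B3LYP-D3(BJ)/def2-SVP to B3LYP-D3(BJ)/def2-TZVP//B3LYP-D3(BJ)/def2-SVP raises the barrier, counted from the separated molecules, by 5.2 kcal/mol. Two levels with other functional names remain. For the first of them, in electronic energy in the gas phase, the change from B3LYP-D3(BJ)/def2-SVP to M06-2X/6-311+G(d,p)//B3LYP-D3(BJ)/def2-SVP raises the barrier, counted from the separated molecules, by 3.3 kcal/mol. For the second, in electronic energy in the gas phase, the change from B3LYP-D3(BJ)/def2-SVP to ωB97X-D/6-311+G(d,p)//B3LYP-D3(BJ)/def2-SVP raises the barrier, counted from the separated molecules, by 5.4 kcal/mol.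

With the shifts in hand, the heights themselves come next, and on the geometries optimised at B3LYP-D3(BJ)/def2-SVP, the saddle point's and those of the minima on both sides, the barrier in electronic energy above the separated molecules in the gas phase comes to 6.5 kcal/mol at B3LYP-D3(BJ)/def2-SVP, 14.5 kcal/mol at B3LYP/6-31G(d), 6.3 kcal/mol at B3LYP-D3(BJ)/6-31G(d), 11.7 kcal/mol at B3LYP-D3(BJ)/def2-TZVP, 9.8 kcal/mol at M06-2X/6-311+G(d,p) and 11.9 kcal/mol at ωB97X-D/6-311+G(d,p).

One question remains, about the two ends of the path: what energy separates them at each level? The geometry's own level gives a reaction energy that comes to -48.5 kcal/mol between the separate, relaxed molecules of the two sides, in electronic energy at B3LYP-D3(BJ)/def2-SVP in the gas phase. The calculation continues in the order used above with a reaction energy that comes to -42.9 kcal/mol between the separate, relaxed molecules of the two sides, in electronic energy at B3LYP/6-31G(d)//B3LYP-D3(BJ)/def2-SVP in the gas phase. Next comes a reaction energy that comes to -49.9 kcal/mol between the separate, relaxed molecules of the two sides, in electronic energy at B3LYP-D3(BJ)/6-31G(d)//B3LYP-D3(BJ)/def2-SVP in the gas phase. After that stands a reaction energy that comes to -41.3 kcal/mol between the separate, relaxed molecules of the two sides, in electronic energy at B3LYP-D3(BJ)/def2-TZVP//B3LYP-D3(BJ)/def2-SVP in the gas phase. Then we have a reaction energy that comes to -50.4 kcal/mol between the separate, relaxed molecules of the two sides, in electronic energy at M06-2X/6-311+G(d,p)//B3LYP-D3(BJ)/def2-SVP in the gas phase. The series ends with a reaction energy that comes to -49.4 kcal/mol between the separate, relaxed molecules of the two sides, in electronic energy at ωB97X-D/6-311+G(d,p)//B3LYP-D3(BJ)/def2-SVP in the gas phase.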